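In `CS[C:7](=[S:3])[O:6][C@:1](C)(C(C)=O)[CH3:4]>>CS[C:7]([SH:3])=[O:6].CC(=O)[C:1](C)=[CH2:4]`, H4-S3 forms. H4-C4 breaks. C1-O6 breaks. The step drawn here, read from left to right, is a Chugaev elimination.

The reactant, `CS[C:7](=[S:3])[O:6][C:1](C)([CH3:4])C(C)=O`, is a xanthate. Its central carbon C7 carries three groups: a methylsulfanyl group, the thione sulfur S3 by a double bond, and O6 by a single bond. O6 joins this unit to C1, which carries no hydrogen. As drawn, C1 bears four groups: O6, an acetyl group, one methyl group that has no part in the bond changes, and the methyl carbon C4. C4 holds three hydrogens, and H4 is the one that moves. That hydrogen starts on carbon and ends on sulfur, so S3 and C4 are the two atoms between which it is passed.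

Beside the bonds that form and break, three bonds change their order. C4-C1 rises to a double bond. O6-C7 rises to a double bond. C7-S3 drops to a single bond. The carbon that bears the thione sulfur in the reactant therefore bears a carbonyl oxygen in the product, and the oxygen that was bound to two carbons ends up bound to one.

C1-O6 is the one bond of the heavy-atom skeleton that is cut, so two molecules come out of one. The first is `CS[C:7](=[O:6])[SH:3]`: C7 keeps its methylsulfanyl group, holds O6 by a double bond, and holds S3 by a single bond, with the former H4 now on S3 as a thiol hydrogen. The second is `[CH2:4]=[C:1](C)C(C)=O`, an enone. Its double bond joins C1 and C4, C4 is now a methylene end with two hydrogens, and C1 keeps its methyl group and its acetyl group, so the ketone carbonyl stands directly next to the new double bond. At the saddle point the reacting atoms H4, S3, C7, O6, C1 and C4 form a ring of six atoms. The acetyl group on C1 and the methylsulfanyl group on C7 are attached to that ring from outside.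

A bond's progress is the share made of its change in Wiberg bond order from end to end of the path; the energies, electronic, in the gas phase, at B3LYP-D3(BJ)/def2-SVP, count from the minimum at the reactant end of the path. The step has a barrier of 27.0 kcal/mol and a reaction energy of +0.5 kcal/mol. The saddle point in numbers: H4-S3 1.91 Å (bond order 0.24), H4-C4 1.20 Å (bond order 0.66) and C1-O6 2.16 Å (bond order 0.24). 42%: so far, on the mean, the three forming and breaking bonds have come at the saddle point; over 61 steps of the class, computed alike, the median is 45%, and the middle eight tenths run from 40% to 51%: this step lies inside that span. Of these steps the half with a reaction energy of +3.3 kcal/mol or under has its saddle points at a median of 42%, the other half at 48%: in this class the bonds have come less far at the saddle points of the steps with the lower reaction energies; this step is of the half with the lower reaction energies. Its class beside two others computed alike, in the order of their median reaction energies; each gives that median and the median of how far the bonds have come at the saddle points: a 1,3-dipolar cycloaddition of a nitrile sulfide to an alkyne, 357 steps: -75.0 kcal/mol, 18%; a transfer of two hydrogens from an amine borane to an imine, 53 steps: -19.8 kcal/mol, 38%; this step's class, 61 steps: +3.3 kcal/mol, 45%. Eight of ten or more of the steps of this step's class keep within 6 points of its median; allow for as much on a next step of the class; less far the lower that next step's reaction energy. On the same geometries the more reliable ωB97M-V/def2-TZVP gives this step a barrier of 34.7 kcal/mol. At ωB97M-V/def2-TZVP the median reaction energy for the 1,3-dipolar cycloaddition of a nitrile sulfide to an alkyne would be about -83 kcal/mol in place of -75.0 kcal/mol.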